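`C[C:1](=[O:3])[SiH2:7]c1ccccn1`

Bonds to make and break, Si7-O3 and Si7-C1, in this reaction: `C[C:1](=[O:3])[SiH2:7]c1ccccn1>>C[C:1][O:3][SiH2:7]c1ccccn1`. As drawn, from left to right, this step is a 1,2-shift of silicon from carbon to oxygen in an acylsilane.

Left side first. C1 is the carbonyl carbon, and it has three neighbours: a methyl group, O3 through a double bond, and Si7 through a single bond. O3 is terminal, with C1 as its one neighbour. O3 and Si7 are each bonded to C1 and have no bond to each other on this side. Si7 has four neighbours: C1, two hydrogens and a carbon of a pyridine ring. That ring is six-membered, five carbons and one nitrogen, and silicon is attached at the ring carbon next to the nitrogen. The ring nitrogen carries no substituent, and the drawing has no formal charges on either side.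

Three atoms react: C1, O3 and Si7. The methyl group stays on C1, and silicon keeps its two hydrogens and its ring carbon. The pyridine ring stays whole, with none of its bonds on the list of changes. At silicon, one partner is exchanged: C1 goes, O3 comes.

Si7-O3 forms and Si7-C1 breaks, in the same step. C1-O3 drops to a single bond. On the right, the new bond Si7-O3 gives O3 two neighbours, C1 and Si7. C1 is a carbene carbon, with the methyl group and O3 as its two neighbours.

Electronic energies in the gas phase, barriers from the reactant at its lowest located minimum; both levels on geometries from B3LYP-D3(BJ)/def2-SVP. 34.8 kcal/mol at B3LYP/def2-SVP, 35.9 kcal/mol at B3LYP-D3(BJ)/def2-SVP: this step's barrier moves by +1.1 kcal/mol between the two. In its class, 81 steps computed alike, the same change comes to +1.3 kcal/mol in the median and to between +0.6 kcal/mol and +2.1 kcal/mol in eight of ten: this step lies inside that span. The barrier at B3LYP/def2-SVP with the class's median added came within 0.8 kcal/mol of the barrier at B3LYP-D3(BJ)/def2-SVP in eight of ten or more of these steps: allow for as much on a next step of the class. On this step itself 34.8 kcal/mol with the median added gives 36.1 kcal/mol, 0.2 kcal/mol from the 35.9 kcal/mol at B3LYP-D3(BJ)/def2-SVP: within that allowance; without the median added the miss is 1.1 kcal/mol; this step is itself among the 81 steps counted.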